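The ring of atoms in which the bonds change holds five atoms at the saddle point of the step `CC(=O)[CH:1]=[N+:2]=[N-:7].CCC[C:8]#[N:4]>>CCC[C:8]1=[N:4][N:7]=[N:2][C@H:1]1C(C)=O`: C1, N2, N7, N4 and C8, taken in that order around it. Three of them, C1, N2 and N7, come from the diazo molecule `CC(=O)C=[N+]=[N-]`, and the other two, C8 and N4, come from the nitrile `CCCC#N`; the product is `CCCC1=NN=N[C@H]1C(C)=O`. The step drawn here, read from left to right, is a 1,3-dipolar cycloaddition of a diazo compound to a nitrile.

The diazo molecule is diazoacetone. Its chain of three reacting atoms starts at C1, a carbon that bears one hydrogen and an acetyl group, and the ketone carbonyl of that group stands directly next to the reacting carbon. N2, the central nitrogen, carries the formal positive charge as drawn. N7, the outer nitrogen, carries the formal negative charge and bears no other substituent. The nitrile is butanenitrile. Its carbon C8 bears a propyl chain, with a methylene group next to the reacting atom, and its nitrogen N4 bears nothing beyond the triple bond to C8.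

Two new bonds form in this step, and each joins one molecule to the other. C1-C8 forms between the diazo carbon and the nitrile carbon. N7-N4 forms between the outer diazo nitrogen and the nitrile nitrogen. Carbon thus meets carbon, and nitrogen meets nitrogen. No bond is drawn as breaking. C1-N2, a double bond in the diazo group, drops to a single bond. C8-N4, a triple bond in the nitrile, is a double bond in the product. N2-N7 is drawn as a double bond on both sides of the arrow. The formal charges on N2 and N7 are absent from the product as drawn, which is a neutral ring. In that ring C1 keeps its hydrogen and its acetyl group and is drawn as a stereocentre of one configuration, and C8 keeps its propyl chain. N2, N7 and N4 stand in a row of three nitrogens and carry no substituent, with C1 and C8 bonded to each other to close the ring.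

How far a bond has come means the share that it has made of its change in Wiberg bond order between the path's two ends; energies are electronic, at B3LYP-D3(BJ)/def2-SVP, in the gas phase, counted from the complex of the two partners. The barrier comes to 31.1 kcal/mol, the reaction energy to +5.9 kcal/mol. The saddle point in numbers: C1-C8 1.97 Å (bond order 0.46) and N7-N4 2.18 Å (bond order 0.34). On the mean the two forming bonds have come 39% of their way at the saddle point; the 53 steps of its class computed alike show a median of 33%, eight of ten between 28% and 37%: this step lies over the upper end of that span. Of these steps the half with a reaction energy of -10.0 kcal/mol or under has its saddle points at a median of 31%, the other half at 36%: in this class the bonds have come less far at the saddle points of the more downhill steps; this step is of the less downhill half. Three classes, computed alike and ordered by their median reaction energies, each with that median and, behind it, the median of how far the bonds have come at its saddle points: a 1,3-dipolar cycloaddition of an azomethine ylide to an alkene, 259 steps: -43.0 kcal/mol, 27%; a Diels-Alder reaction of a 2-pyrone with an alkyne, 157 steps: -31.9 kcal/mol, 33%; this step's class, 53 steps: -10.0 kcal/mol, 33%. Over the steps of this step's class the bond in C1-C8's place is the further along at the saddle point in 55 of every 100, the one in N7-N4's place in 0; in 45 the two are level or no call can be made; for this step no call can be made. In this step's class the bonds have come within 5 points of the class's median in eight of ten or more of the steps: so much to allow for on a next step of the class; less far the more downhill that next step is.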